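What sits on the reacting atoms in `[CH:7]#[N+:3][S-:5].C/[N:9]=[CH:6]/CC(F)(F)F>>C[N:9]1[S:5][N:3]=[CH:7][C@H:6]1CC(F)(F)F`? In `[CH:7]#[N+:3][S-:5]`, C7 carries one hydrogen and is triple-bonded to N3, which bears a formal positive charge; S5, attached to N3, bears a formal negative charge. In `C/[N:9]=[CH:6]/CC(F)(F)F`, N9 carries a methyl group and is double-bonded to C6. C6 carries one hydrogen and a methylene group that ends in a trifluoromethyl group.

As drawn, from left to right, this step is a 1,3-dipolar cycloaddition of a nitrile sulfide to an imine. This way round is one of two ways in which these two partners could add; calculation alone does not settle which way such partners take in an experiment.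

Which bonds are new? The product side is the single molecule `C[N:9]1[S:5][N:3]=[CH:7][C@H:6]1CC(F)(F)F`, and it has two new bonds: C7-C6 forms, and S5-N9 forms.

Which bonds are gone? No link between two atoms is lost as drawn. The triple bond C7-N3 of the nitrile sulfide is drawn as a double bond in the product. C6-N9 drops to a single bond.

What does the product look like? Its ring holds five atoms: one sulfur, two nitrogens and two carbons. N3 and S5 bear no formal charge on the product side. C6 is a stereocentre in the product, drawn as one configuration.

All energies are electronic energies in the gas phase; a reaction energy is the difference between the separate, relaxed molecules of the two sides; the geometries come from B3LYP-D3(BJ)/def2-SVP and stay the same at both levels. At M06-2X/def2-TZVP this step's reaction energy is -34.0 kcal/mol; at ωB97M-V/def2-TZVP it is -38.5 kcal/mol: the reaction energy shifts by -4.5 kcal/mol. Over 69 counted steps of this class, the shift has a median of -4.5 kcal/mol, eight of ten from -5.3 kcal/mol to -3.7 kcal/mol; this step, not one of those counted, lies inside that span. As to a further step of the class, take 4.5 kcal/mol off its reaction energy at M06-2X/def2-TZVP to estimate the one at ωB97M-V/def2-TZVP; 0.8 kcal/mol is the margin (how far that span reaches from its median); what the margin covers is the shift's spread among the counted steps, not the error of either level. On this step -34.0 kcal/mol less 4.5 kcal/mol gives -38.5 kcal/mol, which is the value computed at ωB97M-V/def2-TZVP to the tenth.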